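Which bonds have to be made and broken in `c1ccc(-[c:6]2nc[cH:1][n:8][n:9]2)cc1.FC(F)C[C:4]#[CH:2]>>FC(F)C[c:4]1[c:6](-c2ccccc2)nc[cH:1][cH:2]1.[N:8]#[N:9]`? C6-C4 and C1-C2 form, and C6-N9 and N8-C1 break. N8 and N9 leave the ring as dinitrogen, the phenyl group stays on C6, and C4 carries the difluoroethyl group on both sides of the arrow.

As drawn, from left to right, this step is a Diels-Alder reaction of a triazine or pyridazine with an alkyne in which dinitrogen leaves in the same kinetic step. From the saddle point the path followed at this level leads down to the aromatic ring and dinitrogen and passes the bicyclic adduct's geometry without stopping at a minimum.

Before any number is trusted, what has to be known? How high is the saddle point above the two starting molecules, in which kind of energy is that height quoted, and how far does the figure move when the kind of energy changes? One saddle point can carry several correct barriers, so each has to be named by what it counts.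

For a start, what follows is electronic energy at ωB97M-V/def2-TZVP on geometries from B3LYP-D3(BJ)/def2-SVP in the gas phase, with each barrier counted from the separated molecules, wherever nothing else is named. The step carries a 23.0 kcal/mol barrier above the separated molecules, in electronic energy at ωB97M-V/def2-TZVP//B3LYP-D3(BJ)/def2-SVP in the gas phase.

What becomes of that figure once the vibrations have their zero-point share? The calculation arrives at a 23.6 kcal/mol barrier above the separated molecules, in electronic energy with zero-point energy at ωB97M-V/def2-TZVP//B3LYP-D3(BJ)/def2-SVP in the gas phase.

And the enthalpy? This step has a 23.1 kcal/mol barrier above the separated molecules, in enthalpy at ωB97M-V/def2-TZVP//B3LYP-D3(BJ)/def2-SVP in the gas phase.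

Free energy is the next thing to ask about, and a sceptic asks at once which free energy. With every vibration treated as harmonic, the saddle point stands at a 36.8 kcal/mol barrier above the separated molecules, in free energy (harmonic, 1 atm) at ωB97M-V/def2-TZVP//B3LYP-D3(BJ)/def2-SVP in the gas phase. Seen as a shift, going from electronic energy to free energy (harmonic, 1 atm) at B3LYP-D3(BJ)/def2-SVP in the gas phase raises the barrier, counted from the separated molecules, by 13.8 kcal/mol.

How much of this rests on the softest vibrations? The treatment of low modes after Grimme gives each vibration an entropy between that of a harmonic oscillator and that of a free rotor, closer to the rotor the softer the vibration, while zero-point energy and enthalpy stay harmonic. Treated this way, the step has a 37.8 kcal/mol barrier above the separated molecules, in free energy (low modes after Grimme, 1 atm) at ωB97M-V/def2-TZVP//B3LYP-D3(BJ)/def2-SVP in the gas phase.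

The standard state is the remaining question. Harmonic vibrations now give a 34.9 kcal/mol barrier above the separated molecules, in free energy (harmonic, 1 M) at ωB97M-V/def2-TZVP//B3LYP-D3(BJ)/def2-SVP in the gas phase. The treatment after Grimme gives a 35.9 kcal/mol barrier above the separated molecules, in free energy (low modes after Grimme, 1 M) at ωB97M-V/def2-TZVP//B3LYP-D3(BJ)/def2-SVP in the gas phase.

Where does the step lead?

The path has a reaction energy that comes to -94.3 kcal/mol between the minima at the two ends of the path, in electronic energy at ωB97M-V/def2-TZVP//B3LYP-D3(BJ)/def2-SVP in the gas phase. The calculation also finds a reaction energy that comes to -91.3 kcal/mol between the minima at the two ends of the path, in electronic energy at B3LYP-D3(BJ)/def2-SVP in the gas phase.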